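Which bonds change in `CCC(=O)[C:6]1=[CH:7][CH2:9][S:8][CH:1]=[CH:5]1>>CCC(=O)/[C:6]([CH:7]=[CH2:9])=[CH:5]/[CH:1]=[S:8]`?

Start with S8-C9: that is the one bond that has to break, and the bonds to be made are second bonds between atoms already joined, at C9-C7, C6-C5 and S8-C1.

As drawn, from left to right, this step is a six-electron ring opening of a 2H-thiopyran, in which the bond from sulfur to the saturated ring carbon breaks, to an open-chain thiocarbonyl compound with a cis middle double bond.

The molecule on the left is a six-membered ring of five carbon atoms and one sulfur atom, with two carbon-carbon double bonds. Those two are C7-C6 and C5-C1, and on the right each of them drops to a single bond. With S8-C9 gone, the ring is open, and S8 stays attached through C1 alone. The molecule on the right is a chain of six atoms running from C9 to S8, with C9 as a methylene end and S8 as the sulfur of the thiocarbonyl group on C1. Of the new double bonds, C6-C5 is the middle one. At the reacting atoms, C6 carries the propanoyl group and no hydrogen. C7, C5 and C1 each carry one hydrogen, and C9 carries two. S8 carries none. On the right, the propanoyl group stands at one end of the middle double bond.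

The level is B3LYP-D3(BJ)/def2-SVP in the gas phase, for geometries and harmonic frequencies too; throughout this class one molecule becomes another; both reaction energies are differences between the reactant and the product, each at its lowest located minimum, product side less reactant side; 298.15 K, every species an ideal gas at 1 atm. In electronic energy the reaction energy is 18.4 kcal/mol, in free energy 15.7 kcal/mol: this step's correction comes to -2.7 kcal/mol. Zero-point energy and thermal enthalpy give -0.2 kcal/mol of the correction, the entropy term -2.5 kcal/mol. Across all classes, over 14,077 computed steps in which one molecule becomes another (none larger than 26 non-hydrogen atoms), the corrections centre on a median of 0.0 kcal/mol, with four in five between -1.7 kcal/mol and +2.8 kcal/mol; for any such step of a class not counted here the electronic reaction energy stands as the estimate; margin 2.8 kcal/mol. Set apart as this class, 290 counted steps show a median correction of -2.8 kcal/mol, with -3.5 kcal/mol to -2.0 kcal/mol for four in five; the step told here stands inside that range. The finer rule puts the reaction energy in free energy of a further step of the class at its electronic reaction energy less 2.8 kcal/mol, margin 0.8 kcal/mol, that range's farthest reach from its median; the two margins come from how far the corrections scatter; the error of the level itself is in neither. This step by the coarser rule: 18.4 kcal/mol unchanged, against 15.7 kcal/mol from the calculation, a gap of 2.7 kcal/mol, inside that rule's margin of 2.8 kcal/mol. With the class's median instead, 18.4 kcal/mol less 2.8 kcal/mol makes 15.6 kcal/mol, 0.1 kcal/mol away from the computed 15.7 kcal/mol, inside the class's margin of 0.8 kcal/mol; on this step the class's rule is the closer of the two.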